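The bonds to be made and broken can be read by their atom labels from `CS/[CH:2]=[CH:9]/[CH:8]=[CH2:3].O=C1C[C:5](=[CH2:7])C(=O)O1>>CS[C@@H:2]1[CH:9]=[CH:8][CH2:3][C@@:5]2(CC(=O)OC2=O)[CH2:7]1`: C3-C5 forms, C2-C7 forms, and no bond breaks outright. One partner is an open-chain diene, with double bonds at C9-C2 and C3-C8 and a single bond at C8-C9 between them. C3 is a methylene end, and C2 carries a methylthio group and one hydrogen. The other partner is itaconic anhydride, a five-membered ring of four carbons and one oxygen with two carbonyl groups. Its ring carbon C5 has a double bond to C7, a methylene carbon outside the ring, and stands between a ring carbonyl carbon and a ring methylene carbon. In the reaction, C9-C2, C3-C8 and C5-C7 each drop to a single bond, and C8-C9 rises to a double bond. The path taken here is the endo one, with the ring carbonyl group next to C5 pointing towards C8 and C9. The product has a new six-membered ring of C2, C9, C8, C3, C5 and C7, and C5, which bears no hydrogen, now stands in both this ring and the anhydride ring.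

This reaction's class has a card (the numbers of one class's reactions, counted together), which rests on 32 reactions of our own computing; each is, as drawn, a Diels-Alder reaction; these reactions all pair itaconic anhydride with a 1-substituted or 2-substituted open-chain diene, or a monosubstituted or 1,1-disubstituted alkene with a 2-substituted one; the card takes, of each reaction, the path that puts the dienophile's carbonyl group on its double bond endo (under the diene, towards its two inner carbons) and places the carbon that bears it 1,3 to the diene's substituted carbon on the new ring. The level is ωB97M-V/def2-TZVP//B3LYP-D3(BJ)/def2-SVP in the gas phase, the energies are electronic, and a barrier counts from the separated molecules. Eight of ten barriers of the card lie between 14.7 kcal/mol and 19.2 kcal/mol; the median is 17.0 kcal/mol. As an estimate for a member left out, the median of the others has a mean absolute error of 1.8 kcal/mol; for 59% of the members it lies within two kcal/mol. Made without this reaction, the estimate is 17.3 kcal/mol. Computed, this reaction's barrier comes to 16.5 kcal/mol. Of the card's barriers eight in ten fill a range, and this one lies inside it. By 0.8 kcal/mol the estimate is too high: a miss smaller than the card's mean error, 1.8 kcal/mol. The two forming bonds go by length on the card: the shorter of each reaction with the shorter ones, the longer with the longer; at the saddle point, eight of ten of the card's reactions show the shorter forming bond (C2-C7 here) at 2.03 Å to 2.13 Å; estimate 2.09 Å, calculation 2.13 Å; eight of ten of the card's reactions show the longer forming bond (C3-C5 here) at 2.41 Å to 2.57 Å; estimate 2.48 Å, calculation 2.32 Å.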